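Seeing `O(C)c1cc(cc(OC)c1OC)Cc1[c:4]([Cl:3])nc(N)nc1N.[n-:7]1cccc1>>[n:7]1(cccc1)-[c:4]1nc(nc(N)c1Cc1cc(c(c(OC)c1)OC)OC)N.[Cl-:3]`, the forecaster reasoned that the ring nitrogen next to C4 should activate that carbon by accepting negative charge. What happens here is an attack by an anion on an aromatic carbon that carries a halogen. Read the drawing with me: C4 bears the chlorine and N7 is the charged nitrogen of the pyrrolide, so C4-N7 forms and C4-Cl3 breaks.

What did the forecaster make of the rest of the ring? The forecaster argued that the two amino groups would push electron density into the ring and weaken that activation. And the nucleophile? The forecaster judged the pyrrolide to be a delocalised anion and only a moderate nucleophile. Now ask where the two partners lie before the attack. The forecaster assumed that the anion would sit well stabilised against an amino group, and that leaving this arrangement to reach C4 would cost energy and raise the barrier. The forecaster reasoned that the gas phase should lower barriers in general, and it judged that the deactivated ring and the moderate nucleophile would offset that. The forecaster concluded that one figure for the barrier should come out of this weighing.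

What about the transition state? The forecaster reasoned that the ring could not hold much added charge, so that chloride should begin to leave during the bonding of the nucleophile. The forecaster expected C4-Cl3 to be stretched beyond its normal length, and it expected C4-N7 to be advanced but long.

Turn now to the calculation. Both geometries and energies were obtained with OrbMol v2, a neural network potential. For all that comes next, values are gas-phase electronic energy, counted from the partners' complex.

How high is the barrier? This step has a 13.5 kcal/mol barrier. The blind forecast of 22.0 kcal/mol for the barrier lies 8.5 kcal/mol over the calculated value. And the energy of the step as a whole? Here the calculation arrives at a -28.6 kcal/mol reaction energy from the first minimum to the last, with the products still together as one complex. Only one starting conformer and arrangement of the partners was followed.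

Now the two bonds. GFN2-xTB provided both the charges and the Wiberg bond orders. You read C4-N7 with a bond order of 0.37 at the saddle and C4-Cl3 with a bond order of 0.88.

How long is the forming bond? The computed structure has C4-N7 at 2.02 Å at the transition state. The forecast of 1.85 Å for C4-N7 is 0.17 Å shorter than the calculated value. The same bond comes to a C4-N7 distance of 1.42 Å in the path's last minimum.

And the bond to chlorine? You have C4-Cl3 measuring 1.76 Å at the reactant end beside C4-Cl3 measuring 1.80 Å in the transition structure. The guess of 2.10 Å for C4-Cl3 is 0.30 Å longer than the calculated value. The potential imitates ωB97M-V with def2-TZVPD. A fit to DFT on related steps lowered the energy of the saddle point by three tenths of a kcal/mol.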